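The forecaster had the two drawn structures, the list of bonds that change, and the method to be used. It had no energy, no distance and no picture of the saddle point. The starting material is `C#[C:1][N:6](C)[C:9](C)=[O:8]`, an amide whose nitrogen N6 carries a methyl group and an ethynyl group, attached through C1. The product is `C#CO/C(C)=N/C`, where the ethynyl group has moved to oxygen. With labels the change reads `C#[C:1][N:6](C)[C:9](C)=[O:8]>>C#[C:1][O:8]/[C:9](C)=[N:6]/C`.

The drawings alone tell what has to happen. C1-O8 forms and N6-C1 breaks. N6-C9 rises to a double bond, and C9-O8 drops to a single bond. The atoms C1, N6, C9 and O8 make up a ring of four atoms at the saddle point, so the migrating carbon has to touch both heteroatoms while C9 holds them in place. The two methyl groups and the terminal alkyne carbon take no part in the bond changes.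

From there the forecaster reasoned toward a barrier. It thought that an alkyne carbon should migrate more easily than an alkyl group would, because the second pi system of the triple bond could reach both heteroatoms at once. The forecaster argued that the small ring would still be costly, and that the delocalisation of the amide would have to be disturbed on the way. On both counts it expected a high barrier.

Next came the position of the saddle point. The forecaster held that the amide should be the more stable side, because the nitrogen lone pair was thought to delocalise into the carbonyl group better than an oxygen lone pair would into the carbon-nitrogen double bond. The forecaster concluded that an uphill step should have a late transition state. It expected the new bond to oxygen to be already fairly short there, and it expected the breaking bond to nitrogen to be stretched somewhat beyond it.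

Now to the saddle point that the calculation locates. It has a single imaginary frequency of 523i cm-1, and the path has a single stage. The calculation gives 1.45 Å for C1-O8 and 1.75 Å for N6-C1 at the transition state. For reference, the ends of the path show N6-C1 measuring 1.35 Å at the reactant end of the path and C1-O8 measuring 1.31 Å at the product end of the path.

How far has each bond changed at that point? A word on the bookkeeping: bond orders are Wiberg bond orders in the IAO basis and charges are IAO charges, at B3LYP-D3(BJ)/def2-SVP. The calculation gives a bond order of 0.84 for C1-O8 at the transition state and a bond order of 0.53 for N6-C1. Put as progress, C1-O8 has covered 75% of the way to its product bond order, while N6-C1 has covered 54% of the way to its product bond order. As for the sequence, along the path N6-C1 lags behind C1-O8. The amide core shifts in the same step: the calculation finds a bond order of 1.61 for N6-C9 at the transition state and a bond order of 1.13 for C9-O8. The motion along the imaginary mode is shared unevenly, in that N6-C1 makes up 88% of the stretching of the two forming and breaking bonds in the imaginary mode.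

The charges on the reacting atoms can be followed too. Oxygen carries -0.44 e on O8 at the reactant end of the path and -0.31 e on O8 at the transition state. The migrating carbon carries 0.06 e on C1 at the reactant end of the path and 0.14 e on C1 at the transition state.

That leaves the energies, and a convention is needed for them: the level is ωB97M-V/def2-TZVP//B3LYP-D3(BJ)/def2-SVP in the gas phase and the energies are given in electronic energy, unless something else is named; a barrier is counted from the minimum at the reactant end of the path. The calculation gives a 58.8 kcal/mol barrier in electronic energy above the minimum at the reactant end of the path at ωB97M-V/def2-TZVP//B3LYP-D3(BJ)/def2-SVP in the gas phase. Between the two compounds it gives a reaction energy of 23.2 kcal/mol in electronic energy between the minima at the two ends of the path at ωB97M-V/def2-TZVP//B3LYP-D3(BJ)/def2-SVP in the gas phase.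

The guesses can now be taken one at a time. On the height of the climb, the blind forecast of 45.0 kcal/mol for the barrier in electronic energy above the minimum at the reactant end of the path at ωB97M-V/def2-TZVP//B3LYP-D3(BJ)/def2-SVP in the gas phase came out 13.8 kcal/mol too low. On where the saddle point lies along the path, the blind forecast that the transition state would be late holds: the transition state is late. On the bond to oxygen, the blind forecast of 1.85 Å for C1-O8 at the transition state came out 0.40 Å too long. On the bond to nitrogen, the forecast of 1.95 Å for N6-C1 came out 0.20 Å too long.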